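`C[C:5]([CH:4]=[CH2:1])=[CH2:8].COC(=O)[C:2](Br)=[CH2:6]`

The ring of six reacting atoms runs from C1 through C4, C5, C8, C2 and C6 and back to C1, and the transition state that closes it is exo, with the diene s-cis. Four of these atoms belong to the diene isoprene, `C[C:5]([CH:4]=[CH2:1])=[CH2:8]`. Its two double bonds run out from the inner carbons C4 and C5 to the methylene ends C1 and C8. C4 carries one hydrogen and C5 carries the methyl group, so the one substituent of the diene stands on an inner carbon. The other two atoms belong to the alkene `COC(=O)[C:2](Br)=[CH2:6]`, an acrylate ester with bromine on its alkene carbon. There C6 is a methylene end, and C2 carries both the bromine atom and the methyl ester group, attached through the carbonyl carbon. No hydrogen sits on C2.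

The whole change is drawn in `C[C:5]([CH:4]=[CH2:1])=[CH2:8].COC(=O)[C:2](Br)=[CH2:6]>>COC(=O)[C@:2]1(Br)[CH2:8][C:5](C)=[CH:4][CH2:1][CH2:6]1`. Two new bonds are made: C1-C6 forms, and C8-C2 forms. C4-C5 rises to a double bond. C1-C4 drops to a single bond, as do C5-C8 and C6-C2. No bond breaks.

The product, `COC(=O)[C@:2]1(Br)[CH2:8][C:5](C)=[CH:4][CH2:1][CH2:6]1`, is a cyclohexene with a six-membered carbon ring. C1, C6 and C8 are its three methylene carbons. The methyl group remains on C5, which is now an alkene carbon of the ring, and C4 keeps its hydrogen. The bromine atom and the ester group both remain on C2, now a ring carbon bonded to C6 and C8. C2 therefore bears four different groups and is drawn with one configuration. C2 and C5 are both bonded to C8 in the ring.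

A card of this reaction's class is counted over 39 reactions that we have computed ourselves, each with a path that joins its two ends; each is, as drawn, a Diels-Alder reaction; all of them are computed here along the path that puts the dienophile's carbonyl, cyano or nitro group exo (away from the diene's inner carbons) and places the carbon that bears it 1,3 to the diene's substituted carbon on the new ring, and pair a 2-substituted open-chain diene with a 1,1-disubstituted alkene. The level is ωB97M-V/def2-TZVP//B3LYP-D3(BJ)/def2-SVP in the gas phase, the energies are electronic, and a barrier counts from the separated molecules. On the card the middle eight tenths of the barriers run from 15.8 kcal/mol to 18.5 kcal/mol, around a median of 17.6 kcal/mol. Tried on its own members, each left out in turn, the median of the others misses the calculated barrier by 1.0 kcal/mol on the mean; 90% of these estimates lie within two kcal/mol. Left out in its turn, this reaction is given 17.6 kcal/mol. The calculation gives a barrier of 17.8 kcal/mol. This barrier lies inside the span in which eight of ten of the card's barriers lie. The estimate came out 0.2 kcal/mol too low, a miss smaller than the card's mean error of 1.0 kcal/mol. At the saddle point, C1-C6: between 1.99 Å and 2.11 Å in eight of ten of the card's reactions, 2.05 Å by the card's estimate, 2.05 Å in the calculation; C8-C2: between 2.45 Å and 2.64 Å in eight of ten of the card's reactions, 2.55 Å by the card's estimate, 2.51 Å in the calculation. As judged by how far its bonds have changed, the saddle point is early.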